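`CC[C@@:7]1(C2CC2)[CH2:2][C:6](=O)[O:9]1>>CC[C:7](C1CC1)=[CH2:2].O=[C:6]=[O:9]`

`CC[C@@:7]1(c2ccccc2F)[CH2:2][C:6](=O)[O:9]1>>CC[C:7](c1ccccc1F)=[CH2:2].O=[C:6]=[O:9]`

Read from left to right, both reactions drawn here are of one class: each is a loss of carbon dioxide from a beta-lactone ([2+2] cycloreversion to an alkene).

The single change between the two structures is the group on C7: the cyclopropyl member carries a cyclopropyl ring there, and the 2-fluorophenyl member carries a benzene ring with fluorine on the carbon next to the point of attachment. Each reactant is a beta-lactone, with a four-membered ring of three carbons and one oxygen. The ring runs from C7 through C2, C6 and O9 back to C7. C7 is a quaternary ring carbon that bears an ethyl group as well as the varied group, C2 is a ring methylene, C6 is the carbonyl carbon, and O9 is the ring oxygen. In both reactions C2-C6 breaks and C7-O9 breaks. No bond forms between atoms that are unbonded in the reactant. C2-C7 rises to a double bond, and O9-C6 rises to a double bond. The varied group stands directly on C7, a reacting atom that loses its bond to O9. The products of each reaction are carbon dioxide, built from C6, O9 and the carbonyl oxygen, and an alkene whose C7 holds the ethyl group and the varied group, with C2 as its terminal methylene.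

One set of geometries, from the gas phase, serves both media; a gap is called only where it is larger than 1.0 kcal/mol; every barrier below is an electronic energy at B3LYP-D3(BJ)/def2-SVP; the zero of both barriers is the reactant at its lowest located minimum.

In the gas phase the calculation gives 31.4 kcal/mol for the cyclopropyl member and 35.1 kcal/mol for the 2-fluorophenyl member: the two lie 3.7 kcal/mol apart, and the cyclopropyl member has the lower barrier.

In a conductor-like polarizable continuum model of acetonitrile the barrier is 23.8 kcal/mol for the cyclopropyl member and 29.6 kcal/mol for the 2-fluorophenyl member; between the two lies a gap of 5.8 kcal/mol, the cyclopropyl member being the lower.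

The cyclopropyl member's barrier moves by -7.6 kcal/mol from the gas phase to the conductor-like model of acetonitrile, the 2-fluorophenyl member's by -5.5 kcal/mol; the 2-fluorophenyl member's barrier less the cyclopropyl member's makes a gap of +3.7 kcal/mol before the change and of +5.8 kcal/mol after, a move of 2.1 kcal/mol.

With 196 pairs of 106 reactions of this class counted, a barrier's move has a median size of 4.3 kcal/mol, a gap's move one of 1.4 kcal/mol, and eight of ten gaps move by no more than 3.1 kcal/mol; where the gap is called in the gas phase, in 151 pairs, the order holds in the conductor-like model of acetonitrile in 140, turns in none and is too close to call in 11; the count holds this pair too.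

Where a further pair of the class comes in, the estimate of the gap in the conductor-like model of acetonitrile is the gap in the gas phase, to within 3.1 kcal/mol in eight cases of ten; against a gap's 1.4 kcal/mol, a barrier's own median move is 4.3 kcal/mol: twice as much or more; these numbers are on the change of medium alone, not on how true the continuum model is.

Worked on this pair: a move of 2.1 kcal/mol, within the 3.1 kcal/mol that eight of ten keep; the order of the two holds, with the cyclopropyl member the lower in the gas phase as in the conductor-like model of acetonitrile.

How often such an estimate holds was counted on some computed cases of the class; for further cases it may hold less often.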